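The reaction as drawn, `C/[N+:6]([CH2-:8])=[CH:9]/C#N.C1[CH:7]=[CH:2]1>>C[N:6]1[CH2:8][C@H:2]2C[C@H:7]2[C@H:9]1C#N`, has a methyl group on N6 and a cyano group on the neighbouring carbon C9. As drawn, from left to right, this step is a 1,3-dipolar cycloaddition of an azomethine ylide to an alkene.

In the ylide `C/[N+:6]([CH2-:8])=[CH:9]/C#N`, N6 carries the formal positive charge and is bonded to three carbons: the methyl carbon, C8 and C9, with a double bond to C9. C8 is a methylene end with the formal negative charge and two hydrogens. C9, the other end of the ylide, bears one hydrogen and the cyano group. The alkene `C1[CH:7]=[CH:2]1` is cyclopropene, a three-membered ring of C7, C2 and an unlabelled methylene carbon. C7 and C2 share the double bond, and each bears one hydrogen.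

Two bonds form between the partners: C9-C7 and C8-C2. C7-C2 drops to a single bond. The product `C[N:6]1[CH2:8][C@H:2]2C[C@H:7]2[C@H:9]1C#N` has a new five-membered ring of N6, C8, C2, C7 and C9, and this ring shares C7-C2 with the three-membered ring of the alkene. N6 now has three single bonds, to the methyl carbon, C8 and C9, and the formal charges of the ylide are gone. C8 is a ring methylene bonded to N6 and C2. C9 bears its hydrogen and the cyano group and is bonded to N6 and C7. C2, C7 and C9 are stereocentres in the drawn product, each with one hydrogen.

On geometries from B3LYP-D3(BJ)/def2-SVP throughout: electronic energies in the gas phase, with barriers from the complex of the two partners. Counted from the separated molecules this step's barrier at M06-2X/def2-TZVP is negative, -1.6 kcal/mol: the two first bind to a complex 4.5 kcal/mol below them, and the saddle point still lies below where they started; so the barriers here count from that complex. At M06-2X/def2-TZVP this step's barrier is 2.9 kcal/mol, at ωB97M-V/def2-TZVP 2.4 kcal/mol: a move by -0.5 kcal/mol. For that change the class's median is -0.3 kcal/mol over 308 steps computed alike; eight of ten lie between -0.6 kcal/mol and +0.2 kcal/mol; this step lies inside that span. Between M06-2X/def2-TZVP and ωB97M-V/def2-TZVP the class's median move is small, -0.3 kcal/mol: on a next step of this class computed alike it is the allowance that counts: 0.5 kcal/mol around the barrier at M06-2X/def2-TZVP with the median added, as in eight of ten or more of these steps. On this step itself 2.9 kcal/mol with the median added gives 2.6 kcal/mol, 0.2 kcal/mol from the 2.4 kcal/mol at ωB97M-V/def2-TZVP: within that allowance; taken as it is, the barrier at M06-2X/def2-TZVP misses that at ωB97M-V/def2-TZVP by 0.5 kcal/mol; this step is itself among the 308 steps counted.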